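Student: When the diazo compound `COC(=O)[C:2](C#N)=[N+:7]=[N-:1]` meets the alkynyl ketone `[CH:3]#[C:8]C(C)=O`, how do I follow the ring closure from one end of the path to the other?

Tutor: Begin with the bonds. C2-C8 forms and N1-C3 forms; nothing in the drawn structures has to break. To see which atoms these are, read the labelled reaction: `COC(=O)[C:2](C#N)=[N+:7]=[N-:1].CC(=O)[C:8]#[CH:3]>>COC(=O)[C@@:2]1(C#N)[N:7]=[N:1][CH:3]=[C:8]1C(C)=O`. C2 is the diazo carbon, which carries the methyl ester group and the cyano group. N7 is the inner nitrogen attached to C2, and N1 is the terminal nitrogen. In the other molecule C8 is the alkyne carbon that bears the acetyl group, and C3 is the terminal alkyne carbon with its hydrogen. C2, N7 and N1 make a chain of three atoms, C8 and C3 a chain of two, so joining the ends closes a ring of five atoms. In the product `COC(=O)[C@@:2]1(C#N)[N:7]=[N:1][CH:3]=[C:8]1C(C)=O`, C2 has four single bonds, and the acetyl group stands on the ring carbon next to it. Inside the two partners, C2-N7 drops to a single bond as drawn, and the triple bond C8-C3 drops to a double bond.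

That leaves the questions the drawing cannot settle. How many stages does the path have? Where on it does the transition state lie? How far has each new bond come at a given point? How high is the barrier?

Two conventions are needed before any value appears: by bond order is meant the Wiberg bond order in the IAO basis, and unless something else is named, an energy here is an electronic energy at B3LYP-D3(BJ)/def2-SVP in the gas phase, and a barrier is counted from the complex of the two partners.

On the number of stages, the path has a single stage. Now walk along it, with your eye on the two gaps between the partners, from C2 to C8 and from N1 to C3. At the reactant end of the stretch the atoms stand like this: 1% into the stretch of the path in which the bonds change, the electronic energy at B3LYP-D3(BJ)/def2-SVP in the gas phase stands at 10.1 kcal/mol above the complex of the two partners; C2-C8 is 2.68 Å long (bond order 0.04), N1-C3 is 2.46 Å long (0.07).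

Where is the top? In the calculation, the transition state lies at 38% of the stretch of the path in which the bonds change, and judged by how far the bond changes have come, the transition state is early. The climb to that point amounts to a barrier in electronic energy above the complex of the two partners at B3LYP-D3(BJ)/def2-SVP in the gas phase that comes to 20.6 kcal/mol. A single-point energy on the same geometries yields a barrier in electronic energy above the complex of the two partners at ωB97M-V/def2-TZVP//B3LYP-D3(BJ)/def2-SVP in the gas phase that comes to 24.5 kcal/mol.

Next, step past the top and look at the same two contacts again, asking what their lengths and bond orders have become on the product side. There, 48% into the stretch of the path in which the bonds change, the electronic energy at B3LYP-D3(BJ)/def2-SVP in the gas phase stands at 19.1 kcal/mol above the complex of the two partners; C2-C8 is 2.21 Å long (bond order 0.37), N1-C3 is 1.93 Å long (0.54).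

The remaining question is where each new bond reaches the midpoint of its change. For the carbon-nitrogen contact, N1-C3 is half changed at 49% of the stretch of the path in which the bonds change; for the carbon-carbon contact, C2-C8 is half changed at 57% of that stretch.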